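On the alkyne `C[C:3]#[C:6]CC(=O)OC`, C3 carries a methyl group and C6 carries a methylene group, whose other bond runs to the carbonyl carbon of a methyl ester. The partner `[N-:2]=[N+:9]=[O:7]` is a chain of three atoms: N2 at one end bears the formal negative charge, N9 in the middle bears the formal positive charge, and O7 stands at the other end, with a double bond on each side of N9. The product is `COC(=O)Cc1nnoc1C`. Drawn with its labels, the step is `[N-:2]=[N+:9]=[O:7].COC(=O)C[C:6]#[C:3]C>>COC(=O)C[c:6]1[n:2][n:9][o:7][c:3]1C`. As drawn, from left to right, this step is a 1,3-dipolar cycloaddition of nitrous oxide to an alkyne.

Two bonds form. O7-C3 forms between the oxygen end of the chain and the carbon with the methyl group, and N2-C6 forms between the terminal nitrogen and the carbon with the methylene group. The product has a five-membered ring made up of C6, N2, N9, O7 and C3. The formal charges on N2 and N9 are gone in the product. O7-N9 drops to a single bond. C3-C6 is a triple bond in the alkyne and a double bond in the product.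

No structure was relaxed in a solvent model: each such model acts on the gas-phase geometries as they are; barriers are told in electronic energy, at B3LYP-D3(BJ)/def2-SVP; barriers are heights above the separated molecules. This step's barrier stands at 25.1 kcal/mol in a conductor-like polarizable continuum model of acetonitrile and at 24.4 kcal/mol in the SMD (solvation model based on density) continuum model of acetonitrile, and the shift is -0.7 kcal/mol. In the class as counted, 99 steps, eight of ten shifts lie from -1.2 kcal/mol to -0.7 kcal/mol, around a median of -1.1 kcal/mol; this step is one of the counted; it lies at the upper edge of that span. Where a further step of this class comes in, its barrier in the conductor-like model of acetonitrile less 1.1 kcal/mol stands for the one in the SMD model of acetonitrile; the margin that goes with the estimate is 0.4 kcal/mol, the span's greatest distance from the median; that margin is on the change of model alone. This step's barrier by the rule is 25.1 kcal/mol less 1.1 kcal/mol, which is 24.0 kcal/mol; the calculation in the SMD model of acetonitrile gives 24.4 kcal/mol; the two lie 0.4 kcal/mol apart, inside the margin; with nothing taken off the gap would be 0.7 kcal/mol.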